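Which bonds have to be made and broken, and between which labelled atoms, in `O=[C:1]=[CH:3]/[CH:6]=[C:8](/F)[CH:4]=[CH2:2]>>O=[C:1]1[CH2:2][CH:4]=[C:8](F)[CH:6]=[CH:3]1`?

As drawn, from left to right, this step is a six-electron ring closure of a dienylketene to a cyclohexa-2,4-dienone.

Let us take the bonds one at a time. One bond is new on the product side: C1-C2 forms, joining the ketene carbon C1 to the terminal methylene carbon C2. No pair of bonded atoms is separated, and what disappears are three drawn double bonds. C1-C3 drops to a single bond, C6-C8 drops to a single bond, and C4-C2 drops to a single bond. Two new double bonds appear in their place: C3-C6 rises to a double bond, and C8-C4 rises to a double bond. The reactant is an open chain of six carbons, with the ketene at one end and a terminal alkene at the other. The product is a ketone with a six-membered ring and two ring double bonds. In it, C1 is the carbonyl carbon and C2 is a ring methylene. The one substituent on the carbon chain is a fluorine on C8.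

The class is one in which one molecule becomes another; geometries, harmonic frequencies and energies are all computed at B3LYP-D3(BJ)/def2-SVP in the gas phase; for both reaction energies the reactant side's energy is taken off the product side's: a difference between the reactant and the product, each at its lowest located minimum; 298.15 K, every species an ideal gas at 1 atm. The correction of this step is +3.0 kcal/mol: its reaction energy is -24.3 kcal/mol in electronic energy and -21.3 kcal/mol in free energy. Zero-point energy and thermal enthalpy give +0.9 kcal/mol of the correction, the entropy term +2.1 kcal/mol. Whatever the class, over 14,077 computed steps in which one molecule becomes another, the largest with 26 non-hydrogen atoms, the correction has a median of 0.0 kcal/mol, and four in five lie between -1.7 kcal/mol and +2.8 kcal/mol; without a class to go by, the estimate is the electronic reaction energy itself, give or take 2.8 kcal/mol. Set apart as this class, 127 counted steps show a median correction of +3.4 kcal/mol, with +2.6 kcal/mol to +4.3 kcal/mol for four in five; the step told here stands inside that range. With the class known, add 3.4 kcal/mol to a further step's electronic reaction energy to get the one in free energy, with a margin of 0.9 kcal/mol (how far that range reaches from its median); what the margin covers is the correction's spread, not the error of a reaction energy. On this step the coarser rule adds nothing: -24.3 kcal/mol against -21.3 kcal/mol computed, 3.0 kcal/mol apart, outside the coarser rule's margin of 2.8 kcal/mol. The class's rule, worked likewise: -24.3 kcal/mol plus 3.4 kcal/mol gives -20.9 kcal/mol, 0.4 kcal/mol from the computed -21.3 kcal/mol, inside the class's margin of 0.9 kcal/mol; here the class's rule comes nearer.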